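How much energy does it take to carry one hydrogen from boron to carbon while boron bonds to the neighbouring carbon?

The step as drawn is `CC(C)(C)OC[C:8]#[CH:9].C1CO[BH:3]O1>>CC(C)(C)OC/[CH:8]=[CH:9]/[B:3]1OCCO1`. The step drawn here, read from left to right, is a hydroboration of an alkyne by a free monomeric borane, boron and hydrogen adding to one side over four centres. Partner A is `[CH:9]#[C:8]COC(C)(C)C`, which bears C8 and C9, and partner B is `[BH:3]1OCCO1`, which bears B3 and H3.

What do the structures show around the reacting atoms? In partner A, C8 and C9 are joined by the triple bond. C9 carries one hydrogen, and C8 carries a methylene group with a tert-butoxy group on it. The ring of partner B has five members, two of them oxygen. B3 is bonded to both ring oxygens and to H3.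

Which bonds have to change? C9-B3 forms, C8-H3 forms and B3-H3 breaks. Two bonds form and one breaks, and the product has B3 on C9 and the former H3 on C8.

What does the saddle point look like? The optimised structure has C9-B3 at 1.77 Å and C8-H3 at 1.70 Å and B3-H3 at 1.26 Å at the transition state. The path starts from a B3-H3 distance of 1.20 Å at the reactant end of the path and finishes with a C9-B3 distance of 1.55 Å at the product end of the path and a C8-H3 distance of 1.10 Å.

To measure these bonds, the bond orders are of Wiberg's kind, in the IAO basis and the charges are IAO charges, at B3LYP-D3(BJ)/def2-SVP. How far has each one come? C9-B3 has made 52% of its change in bond order at the transition state, and C8-H3 has made 17% of its change in bond order. B3-H3 has made 30% of its change in bond order. At the transition state, C8-H3 is less advanced than C9-B3.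

Where on the path does this structure lie? On average the three forming and breaking bonds stand at 33% of their change in bond order at the transition state, and the saddle point is early.

Do the changes come apart into separate stages? Along the path the bonds change in one stage.

Which motion carries the system across? The saddle point has a single imaginary frequency of 626i cm-1, and of the stretching of the three forming and breaking bonds in the imaginary mode, C8-H3 makes up 79%.

Which partner gives electrons? Partner A has given up 0.21 e of charge at the transition state, and partner B has taken up 0.21 e of charge at the transition state.

Now the height of the climb. Energies are given in electronic energy at M06-2X/def2-TZVP//B3LYP-D3(BJ)/def2-SVP in the gas phase and a barrier is counted from the complex of the two partners, unless something else is named. The calculation gives a 39.4 kcal/mol barrier at M06-2X/def2-TZVP//B3LYP-D3(BJ)/def2-SVP in the gas phase, in electronic energy, above the complex of the two partners.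

What does it cost to bend each partner into its shape at the saddle point? The electronic distortion energy of partner B at B3LYP-D3(BJ)/def2-SVP in the gas phase, 27.4 kcal/mol, is larger than that of partner A, 8.6 kcal/mol.

Where does the step end? The path closes with a -41.1 kcal/mol reaction energy at M06-2X/def2-TZVP//B3LYP-D3(BJ)/def2-SVP in the gas phase, in electronic energy, between the minima at the two ends of the path.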